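Take out your pencil and look at the two partners as drawn. On one side stands `O=[C:4]=[C:9](F)F`. Here C4 carries the oxygen and is double-bonded to C9, and C9 carries two fluorine atoms. On the other side stands `COc1ccccc1C[C:1]#[CH:6]`. Its triple bond joins C1 and C6. C6 is the terminal carbon and bears one hydrogen. C1 bears a methylene group, and that methylene group leads to a benzene ring with a methoxy group on the neighbouring ring carbon. That gives you four reacting atoms with four different sets of neighbours.

Now write the whole step down: `O=[C:4]=[C:9](F)F.COc1ccccc1C[C:1]#[CH:6]>>COc1ccccc1C[C:1]1=[CH:6][C:9](F)(F)[C:4]1=O`. The step drawn here, read from left to right, is a [2+2] cycloaddition of a ketene with an alkyne to a cyclobutenone.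

Read the drawing and you can count what has to happen. Two bonds form: C9-C6 and C4-C1. Check this on the right-hand side, where C6 now sits next to C9 and C1 next to C4. C9-C4 drops to a single bond, and C1-C6 is drawn as a double bond on the right where the left has a triple one. The oxygen stays on C4 and the two fluorines stay on C9. The ring in the drawn right-hand side has four atoms.

What the drawing leaves open is how all this runs along the path: where the transition state stands, how high it is, and in what order the new bonds change. Before we walk it, note that here the level is B3LYP-D3(BJ)/def2-SVP in the gas phase, energies are told in electronic energy and a barrier is measured from the complex of the two partners, save where something else is named. Likewise, charges are IAO charges and bond orders are Wiberg bond orders in the IAO basis.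

Where does the transition state lie? 18% of the stretch of the path in which the bonds change lies before the transition state. And how high does it stand? The calculation finds an 8.3 kcal/mol barrier at B3LYP-D3(BJ)/def2-SVP in the gas phase, in electronic energy, above the complex of the two partners. Right beside it stands an 11.1 kcal/mol barrier at ωB97M-V/def2-TZVP//B3LYP-D3(BJ)/def2-SVP in the gas phase, in electronic energy, above the complex of the two partners.

Do C4-C1 and C9-C6 change together or one after the other? Along the path C4-C1 changes before C9-C6. As for the form of the path, the path runs in two stages through a single transition state, with no minimum between them. And how far have the forming bonds come at the transition state? At the transition state the two forming bonds stand, on average, at 25% of their change in bond order; under 40% counts as early and over 60% as late, so it is early; the per cent of the stretch measures something else, the place on the way.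

Now fix your eye on C4 and C1, then on C9 and C6. 25% of the way along the stretch of the path in which the bonds change, the electronic energy at B3LYP-D3(BJ)/def2-SVP in the gas phase lies 7.4 kcal/mol above the complex of the two partners; C9-C6 measures 2.71 Å (bond order 0.21), C4-C1 measures 1.65 Å (0.63). Stay with the same two pairs, C9 with C6 and C4 with C1, for the next stop. 100% of the way along that stretch, the energy lies at -28.3 kcal/mol; C9-C6 measures 1.60 Å (bond order 0.92), C4-C1 measures 1.49 Å (0.96).

The path goes on beyond the point at 100% of that stretch: the energy there is still 38.7 kcal/mol above the minimum at the product end of the path. The calculation yields a reaction energy of -67.0 kcal/mol at B3LYP-D3(BJ)/def2-SVP in the gas phase, in electronic energy, between the minima at the two ends of the path.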